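Let us take this one slowly, starting from the drawing itself: `CN(C[CH3:6])C(O)/[NH+:3]=[C-:1]\O>>CN1C[CH2:6][CH:1](O)[NH:3]C1O`. What sits on the reacting atoms? C1 carries a hydroxyl group and a formal negative charge, and it is drawn with a double bond to N3, which carries the formal positive charge and one hydrogen. N3 is attached to a carbon that bears a second hydroxyl group, and that carbon is attached to a tertiary amine nitrogen. The amine nitrogen holds a methyl group and an ethyl group. C6 is the terminal carbon of that ethyl group, and H6 is one of its hydrogens.

Now look at the product, `CN1C[CH2:6][CH:1](O)[NH:3]C1O`. You see a six-membered ring holding two nitrogens, with a hydroxyl group on two of its carbons. What has to happen to get there? C1-H6 forms, C1-C6 forms, and C6-H6 breaks. C1 ends with four single bonds, and the formal charges on C1 and N3 are gone. You can also read off that C1, H6 and C6 make up a three-membered ring of reacting atoms at the transition state, while N3 stands outside that ring.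

That leaves you with several open questions. Where on the path does the transition state lie? Does the hydrogen move while the carbon-carbon bond closes, or does one of these changes run apart from the other? And how high is the climb?

Two conventions, then we walk. On the words used for the bonds, by bond order is meant the Wiberg bond order in the IAO basis, by charge the IAO charge. On the energies, energies are given in electronic energy at B3LYP-D3(BJ)/def2-SVP in the gas phase, unless something else is named, and a barrier is counted from the minimum at the reactant end of the path.

Start at the reactant end and look at how the three atoms stand relative to one another: at 1% of the stretch of the path in which the bonds change the electronic energy at B3LYP-D3(BJ)/def2-SVP in the gas phase is 6.1 kcal/mol above the minimum at the reactant end of the path, with C1-H6 at 1.95 Å (bond order 0.06), C1-C6 at 2.75 Å (0.05), C6-H6 at 1.11 Å (0.90).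

Does the path pause anywhere on the way across? In the calculation, the path runs in one stage. Where is its top? The computed profile shows that the transition state lies at 55% of the stretch of the path in which the bonds change, and judged by how far the bond changes have come, the transition state is late.

Now to the three bonds at that top. Which of the two new bonds to C1 has come further there? The bond orders say that at the transition state, C1-H6 is further along than C1-C6. And how does the closing of the ring compare with the loss of the old bond to hydrogen? Here, at the transition state, C1-C6 is less advanced than C6-H6.

Move past the top and keep your eye on H6 and on the distance that remains between the two carbons: at 73% of the stretch of the path in which the bonds change the electronic energy at B3LYP-D3(BJ)/def2-SVP in the gas phase is 24.7 kcal/mol above the minimum at the reactant end of the path, with C1-H6 at 1.09 Å (bond order 0.92), C1-C6 at 2.21 Å (0.68), C6-H6 at 2.11 Å (0.01).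

What remains is the height of the climb. The path itself has a barrier of 39.4 kcal/mol in electronic energy above the minimum at the reactant end of the path at B3LYP-D3(BJ)/def2-SVP in the gas phase. Single-point energies on the same geometries yield a barrier of 46.8 kcal/mol in electronic energy above the minimum at the reactant end of the path at ωB97M-V/def2-TZVP//B3LYP-D3(BJ)/def2-SVP in the gas phase.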